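`C[C:3](=[O:6])[N:4](c1cccc([N+](=O)[O-])c1)[SiH3:5]>>C/[C:3]([O:6][SiH3:5])=[N:4]\c1cccc([N+](=O)[O-])c1`

`CC[N:4]([SiH3:5])[C:3](C)=[O:6]>>CC/[N:4]=[C:3](\C)[O:6][SiH3:5]`

One class holds both reactions shown: taken from left to right as drawn, either one is a 1,3-shift of a silyl group from nitrogen to oxygen.

The 3-nitrophenyl member and the ethyl member share one reacting unit. On the left-hand side of each, C3 bears a methyl group, a double bond to O6 and a single bond to N4, and N4 bears a silyl group through Si5. The right-hand side of each is an isomer of its left-hand side, with the silyl group on O6. It has a bond that the left-hand side lacks, Si5-O6, and the Si5-N4 bond is gone. N4-C3 rises to a double bond, and C3-O6 drops to a single bond. The one group changed from member to member is the group on N4, an atom whose bonds change. In the 3-nitrophenyl member, a ring carbon is bonded directly to N4 on both sides of the reaction. The nitro group stands further off on that ring, with one ring carbon between the carbon that bears it and the carbon bonded to N4. In the ethyl member, the methylene carbon of the ethyl group is bonded directly to N4 on both sides, and the methyl end of that group stands one bond further off.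

Either member's reaction energy is a difference between the reactant and the product, each at its lowest located minimum: right-hand side less left-hand side; lower means further towards the negative; at 1.0 kcal/mol or less apart, two reaction energies are too close to call; in the solvent model no structure is relaxed again: reactants and products stand as optimised in the gas phase; what is compared throughout is the electronic reaction energy at B3LYP-D3(BJ)/def2-SVP.

The 3-nitrophenyl member has a reaction energy of 1.4 kcal/mol in the gas phase, the ethyl member one of 5.8 kcal/mol; the two differ by 4.4 kcal/mol, with the 3-nitrophenyl member the lower.

In a conductor-like polarizable continuum model of acetonitrile, 3.6 kcal/mol is computed as the reaction energy of the 3-nitrophenyl member, 8.4 kcal/mol as that of the ethyl member; the difference comes to 4.8 kcal/mol, and the lower value belongs to the 3-nitrophenyl member.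

Subtracting the 3-nitrophenyl member's reaction energy from the ethyl member's gives the energy of a formal exchange: the ethyl member's reaction forwards, the 3-nitrophenyl member's backwards.

Between the gas phase and the conductor-like model of acetonitrile the shifts in reaction energy are +2.2 kcal/mol for the 3-nitrophenyl member, +2.6 kcal/mol for the ethyl member; with its sign, the difference is +4.4 kcal/mol before and +4.8 kcal/mol after the change, 0.4 kcal/mol apart.

Within the class (216 counted pairs from 160 reactions), a pair's difference changes by a median of 0.4 kcal/mol, against 2.0 kcal/mol for a reaction energy alone, both as sizes; in eight pairs out of ten the change is 0.6 kcal/mol or less; for the 95 pairs that can be ranked in the gas phase, the ranking in the conductor-like model of acetonitrile is the same in 68, reversed in none and too close to call in 27; that count includes this pair.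

For a pair of the class that was not counted, carry the difference in the gas phase over unchanged; eight times out of ten the difference in the conductor-like model of acetonitrile lies within 0.6 kcal/mol of that; the lower member stays the lower in 68 of 95 pairs that can be ranked; single reaction energies are shifted at least twice as much, 2.0 kcal/mol against 0.4 kcal/mol in the median; agreement between the two settings is counted; the accuracy of the continuum model is a separate matter.

The rule, applied to this pair, misses by 0.4 kcal/mol, within the 0.6 kcal/mol allowed; the ranking is the same both times: the 3-nitrophenyl member lies lower in the gas phase and in the conductor-like model of acetonitrile.

How often such an estimate holds was counted on some computed cases of the class; for further cases it may hold less often.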